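The bonds to be made in `COC(=O)[N-:4]/[N+:1](C)=[N:8]/C.c1coc([C:5]#[CH:7])c1>>COC(=O)[N:4]1[N:1](C)[N:8](C)[CH:7]=[C:5]1c1ccco1` are N8-C7 and N4-C5, and no bond is drawn as broken outright, while N8-N1 drops to a single bond and C7-C5 drops to a double bond. One molecule is an open chain of three nitrogens, N4, N1 and N8. N4, at one end, carries a formal negative charge and a methoxycarbonyl group, attached through its carbonyl carbon. N1, in the middle, carries a formal positive charge and a methyl group, and N8, at the other end, carries a methyl group as well. The other molecule is a furan with an ethynyl group on a ring carbon next to the ring oxygen. C5 is the alkyne carbon joined to that ring carbon, and C7 is the terminal alkyne carbon, which bears one hydrogen. The product has one new ring of five atoms, three of them nitrogen and two of them carbon, and it carries no formal charges. N4, N1 and N8 now each have three single bonds, and C7, bearing its hydrogen, is double-bonded to C5, bearing the furan ring. This reaction's class has a card (the numbers of one class's reactions, counted together), which rests on 47 reactions of our own computing; each is, as drawn, a 1,3-dipolar cycloaddition of an azimine to an alkyne; without exception they pair an azimine that bears methyl groups on its middle nitrogen and one end nitrogen and a group on the other, with a terminal alkyne; where a reaction has more than one path, the card counts the one that bonds the substituted carbon of the alkyne to the end nitrogen of the dipole that bears no methyl group; they have 15 to 19 non-hydrogen atoms in all. The setting: electronic energy, ωB97M-V/def2-TZVP//B3LYP-D3(BJ)/def2-SVP, the gas phase; a barrier is measured from the separated molecules. 15.1 kcal/mol is the card's median barrier, and 11.3 kcal/mol to 17.7 kcal/mol holds eight of ten of its barriers. The card's test on itself: each member is left out in turn and given the median of the others; the mean absolute error is 2.4 kcal/mol, and 51% of the estimates lie within two kcal/mol. For this reaction the estimate, the median of the other members, is 15.2 kcal/mol. This reaction's own calculation finds a barrier of 13.0 kcal/mol. Against the card's middle eight tenths this barrier lies inside the span. The estimate stands 2.2 kcal/mol too high, which is about as large as the 2.4 kcal/mol that the card errs by on the mean. At the saddle point, for N8-C7 eight of ten of the card's reactions have 1.96 Å to 2.06 Å, the card estimates 2.02 Å, and the calculation gives 1.99 Å; for N4-C5 eight of ten of the card's reactions have 2.24 Å to 2.46 Å, the card estimates 2.33 Å, and the calculation gives 2.36 Å. N4-C5 is the longer of the two forming bonds in the card's estimate and in the calculation alike.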